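`C[CH:6]([C:9](=O)O)[CH2:7][O:4]C=O`

Question: what does replacing the hydrogen on O4 by a formyl group do to the barrier and to the transition state of this fragmentation to propene?

Both reactants carry a methyl group and a carboxyl group on C6, and C9 is the carbon of that carboxyl group. C7 is a methylene carbon bonded to C6 and to O4. The one change sits directly on O4, an atom that belongs to two of the changing bonds. In the formyl member, `C[CH:6]([C:9](=O)O)[CH2:7][O:4]C=O`, O4 bears a formyl group; in the hydrogen member, `C[CH:6]([C:9](=O)O)[CH2:7][OH:4]`, it bears a hydrogen. In either case C9-O4 forms, C6-C9 breaks, C7-O4 breaks, and C6-C7 rises to a double bond. The four reacting atoms make a ring of four at the saddle point. The products are `C=CC` with `O=COC(=O)O`, or with `O=C(O)O`.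

The forecaster reasoned that a hydroxyl oxygen would attack the carboxyl carbon readily but would be a poor leaving group from the methylene carbon. The forecaster thought that a formyl group would share the lone pair of the oxygen, and that this oxygen would attack less readily but leave from carbon at less cost. The forecaster judged that the leaving-group effect should weigh more, since it pictured the saddle point as governed by the two breaking bonds. It also reasoned that the formyl carbonyl could take up negative charge building on the oxygen. The two effects were expected to cancel in part.

For the energies, barriers are counted from the reactant as the data set optimised it on its own; unless something else is named they are given in electronic energy, in the gas phase, at B3LYP-D3/TZVP. The energies are the RGD1 data set's own, at B3LYP-D3/TZVP; the set assigned each saddle point to its reaction with a trained classifier and reports no path followed from any of them at a DFT level; bond orders and charges are ours, at B3LYP-D3(BJ)/def2-SVP on the data set's geometries. For the two barriers the calculation finds that the barrier in electronic energy at B3LYP-D3/TZVP in the gas phase (above the reactant as the data set optimised it on its own) of the formyl member lies 1.3 kcal/mol above that of the hydrogen member. On the ranking of the two barriers: the blind forecast that the formyl member would have the lower barrier does not hold: the barrier in electronic energy at B3LYP-D3/TZVP in the gas phase (above the reactant as the data set optimised it on its own) for the hydrogen member, 70.1 kcal/mol, is lower than that for the formyl member, 71.4 kcal/mol. On the size of the gap: the blind forecast of 3.0 kcal/mol for the gap by which the formyl member would lie below the other, both barriers taken in electronic energy at B3LYP-D3/TZVP in the gas phase (above the reactant as the data set optimised it on its own), came out 4.3 kcal/mol too large.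

Now the two saddle points, bond by bond; the bond orders are of Wiberg's kind, in the IAO basis, at B3LYP-D3(BJ)/def2-SVP on the data set's geometries. The bond that releases O4 from carbon is C7-O4, and the calculation finds that the share of its change in bond order that C7-O4 has made at the transition state of the hydrogen member, 64%, is smaller than that at the transition state of the formyl member, 72%. The bond that O4 makes is C9-O4, where the share of its change in bond order that C9-O4 has made at the transition state of the formyl member, 54%, is smaller than that at the transition state of the hydrogen member, 63%. Within the formyl member, C7-O4 is further along than C9-O4 at the transition state of the formyl member, and at the transition state of the formyl member, C6-C9 is less advanced than C7-O4. Within the hydrogen member, at the transition state of the hydrogen member, C7-O4 and C9-O4 are about equally far along, and C9-O4 is further along than C6-C9 at the transition state of the hydrogen member. For the remaining quantities the calculation finds that the two members are about the same in the mean share of their change in bond order that the three forming and breaking bonds have made, the share of its change in bond order that C6-C9 has made and the synchronicity, all at the transition state. On the position of the saddle point, the transition state is central in both members. For the product side the calculation finds that the reaction energy in electronic energy at B3LYP-D3/TZVP in the gas phase (between the molecules of the two sides, each as the data set optimised it on its own) for the hydrogen member, 23.8 kcal/mol, is lower than that for the formyl member, 25.7 kcal/mol.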